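The bonds at issue in `C[N-:9][N+:5]#[C:3]C(F)(F)F.Fc1c(F)c(F)c(C[C:7]#[CH:2])c(F)c1F>>C[n:9]1[n:5][c:3](C(F)(F)F)[cH:2][c:7]1Cc1c(F)c(F)c(F)c(F)c1F` are C3-C2 and N9-C7, and both form in this step. On the left, C3 carries the trifluoromethyl group and is joined by a triple bond to N5, and N5 is bonded to N9, which carries the methyl group and the formal negative charge. On the other partner, C2 is the terminal alkyne carbon with its hydrogen, and C7 carries the methylene group that leads to the ring with five fluorine atoms. On the right, N9, N5, C3, C2 and C7 stand in one ring of five atoms, with the trifluoromethyl group on C3 and the methylene link on C7. As drawn, from left to right, this step is a 1,3-dipolar cycloaddition of a nitrile imine to an alkyne.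

At the transition state the reacting atoms form a ring of five atoms. How high does that saddle point lie? Above what is its height counted? And how far does the number move when the energy method or the surrounding medium is changed while the geometries stay as they are?

The level is ωB97M-V/def2-TZVP//B3LYP-D3(BJ)/def2-SVP in the gas phase and the energies are given in electronic energy, unless something else is named; a barrier is counted from the separated molecules. The step faces a 7.4 kcal/mol barrier in electronic energy above the separated molecules at ωB97M-V/def2-TZVP//B3LYP-D3(BJ)/def2-SVP in the gas phase.

The separated molecules are one starting point. The two partners also form a complex, and that minimum at the reactant end of the path is a starting point of its own. From the complex, the same saddle point presents a 13.3 kcal/mol barrier in electronic energy above the complex of the two partners at ωB97M-V/def2-TZVP//B3LYP-D3(BJ)/def2-SVP in the gas phase. How far apart do the two zeros lie at the level of the geometries?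

Counted from the complex of the two partners the barrier in electronic energy at B3LYP-D3(BJ)/def2-SVP in the gas phase is 9.7 kcal/mol higher than counted from the separated molecules. The depth of the complex is no sharp number here: in a double-zeta basis close partners borrow each other's basis functions, and that lowers both the complex and the transition state by a few kcal/mol against the separated molecules.

Now the geometries stay fixed and the separated molecules stay the zero, while the method of the energy evaluation changes. The barrier in electronic energy above the separated molecules in the gas phase, always with the saddle point and the minima on both sides as optimised at B3LYP-D3(BJ)/def2-SVP, comes to 2.7 kcal/mol at B3LYP-D3(BJ)/def2-SVP, 9.3 kcal/mol at M06-2X/def2-TZVP, 7.1 kcal/mol at ωB97X-D/6-311+G(d,p), 8.9 kcal/mol at ωB97X-D/def2-TZVP and 7.4 kcal/mol at ωB97M-V/def2-TZVP. Set against the level of the geometries, going from B3LYP-D3(BJ)/def2-SVP to M06-2X/def2-TZVP//B3LYP-D3(BJ)/def2-SVP, in electronic energy in the gas phase, raises the barrier, counted from the separated molecules, by 6.6 kcal/mol. In the same way, going from B3LYP-D3(BJ)/def2-SVP to ωB97X-D/def2-TZVP//B3LYP-D3(BJ)/def2-SVP, in electronic energy in the gas phase, raises the barrier, counted from the separated molecules, by 6.2 kcal/mol, and going from B3LYP-D3(BJ)/def2-SVP to ωB97X-D/6-311+G(d,p)//B3LYP-D3(BJ)/def2-SVP, in electronic energy in the gas phase, raises the barrier, counted from the separated molecules, by 4.4 kcal/mol.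

The surrounding medium comes last, with the method held at that of the geometries. For the first solvent, going from the gas phase to a conductor-like polarizable continuum model of toluene at B3LYP-D3(BJ)/def2-SVP, in electronic energy, raises the barrier, counted from the separated molecules, by 1.3 kcal/mol, and going from the gas phase to the SMD (solvation model based on density) continuum model of toluene at B3LYP-D3(BJ)/def2-SVP, in electronic energy, raises the barrier, counted from the separated molecules, by 1.2 kcal/mol. For the second solvent, going from the gas phase to a conductor-like polarizable continuum model of acetonitrile at B3LYP-D3(BJ)/def2-SVP, in electronic energy, raises the barrier, counted from the separated molecules, by 2.2 kcal/mol, and going from the gas phase to the SMD (solvation model based on density) continuum model of acetonitrile at B3LYP-D3(BJ)/def2-SVP, in electronic energy, raises the barrier, counted from the separated molecules, by 2.1 kcal/mol.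

What remains is where the step leads, to the closed ring on the right. The step shows a reaction energy of -113.2 kcal/mol in electronic energy between the minima at the two ends of the path at ωB97M-V/def2-TZVP//B3LYP-D3(BJ)/def2-SVP in the gas phase. The path has a reaction energy of -108.2 kcal/mol in electronic energy between the minima at the two ends of the path at B3LYP-D3(BJ)/def2-SVP in the gas phase.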